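Given `C[B:7](C)[O:6][CH:2]=[CH2:1].C[CH:4]=[O:5]>>C[B:7](C)[O:5][C@H:4](C)[CH2:1][CH:2]=[O:6]`, which bonds are made and broken, and where does this step stand in its class?

C1-C4 and B7-O5 have to be made, and O6-B7 has to be broken. As drawn, from left to right, this step is an aldol addition of a boron enolate to an aldehyde over a ring of six in which boron passes from the enolate's oxygen to the aldehyde's.

Two molecules stand on the left. The enolate has its carbon-carbon double bond between C1, a methylene end, and C2, which bears one hydrogen and O6. O6 links C2 to B7, and B7 carries two methyl groups. The aldehyde has its carbon-oxygen double bond between C4 and O5, and C4 bears one hydrogen and a methyl group. One open-chain molecule stands on the right. C1-C2 drops to a single bond, C2-O6 rises to a double bond, and O5-C4 drops to a single bond. C4 is a stereocentre in the product, with O5, C1, a methyl group and a hydrogen on it. C1 has two hydrogens and stands between C4 and C2, and C2 and O6 end the chain as an aldehyde group.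

By reaction energy is meant the difference between the separate, relaxed molecules of the two sides; all energies are electronic energies in the gas phase; both levels are run on one set of geometries, from B3LYP-D3(BJ)/def2-SVP. This step's reaction energy is -28.0 kcal/mol at B3LYP-D3(BJ)/def2-SVP and -22.7 kcal/mol at B3LYP-D3(BJ)/def2-TZVP, a shift of +5.3 kcal/mol. For this class (54 counted steps), the median shift is +4.9 kcal/mol, with eight of ten between +3.9 kcal/mol and +5.6 kcal/mol; this step is among those counted and lies inside that span. For a further step of this class, add 4.9 kcal/mol to its reaction energy at B3LYP-D3(BJ)/def2-SVP to estimate the one at B3LYP-D3(BJ)/def2-TZVP, give or take 1.0 kcal/mol (how far the span above reaches from its median); that margin is on the change of level alone. Worked on this step, -28.0 kcal/mol plus 4.9 kcal/mol makes -23.1 kcal/mol, against -22.7 kcal/mol at B3LYP-D3(BJ)/def2-TZVP; 0.4 kcal/mol apart, inside the margin.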